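`CN1[CH2:5][C:7](c2ccc([N+](=O)[O-])cc2)=[C:8](C)[CH2:9]1>>Cn1[cH:5][c:7](-c2ccc([N+](=O)[O-])cc2)[c:8](C)[cH:9]1.[H][H]`

`CN1[CH2:5][C:7](Cl)=[C:8](C)[CH2:9]1>>Cn1[cH:5][c:7](Cl)[c:8](C)[cH:9]1.[H][H]`

The two reactions shown share their class: either one, taken from left to right as drawn, is a loss of dihydrogen from a five-membered ring (a 1,4-elimination across the ring).

One thing separates the two structures: the group on C7, which is a 4-nitrophenyl ring in the 4-nitrophenyl member and a chlorine atom in the chloro member. On the left-hand side of each reaction stands one molecule, a five-membered ring of four carbons and one nitrogen, with the methylene carbons C5 and C9 on either side of that nitrogen and a double bond between C7 and C8. On the right-hand side stand two molecules: a pyrrole and dihydrogen.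

Reading across, the changes are the same for both members. The H5-C5 and C9-H9 bonds are gone, and the right-hand side has a new bond, H5-H9, which is the dihydrogen molecule. Inside the ring, C5-C7 rises to a double bond, C8-C9 rises to a double bond, and C7-C8 drops to a single bond.

The changed group sits on C7 on both sides of the arrow. C7 carries no hydrogen that is involved; it is an end of C5-C7 and of C7-C8, and it stands next to C5, the carbon bearing H5 on the left. From C9, the carbon bearing H9 on the left, it stands two bonds off, with C8 between them. In the 4-nitrophenyl member, C7 is bonded to a carbon of the benzene ring, and the nitro group sits opposite that carbon. In the chloro member, the chlorine is bonded directly to C7.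

A difference of 1.0 kcal/mol or less is too close to call; above that, the lower reaction energy is the more negative or less positive one; the four reaction energies are electronic energies, computed at B3LYP-D3(BJ)/def2-SVP; structures are not part of the comparison: reactants and products are the gas-phase ones in both media; for both members the reaction energy is taken between the separate, relaxed molecules of the two sides, right-hand side less left-hand side.

In the gas phase the reaction energy of the 4-nitrophenyl member is 5.0 kcal/mol and that of the chloro member 8.2 kcal/mol; the two differ by 3.2 kcal/mol, with the 4-nitrophenyl member the lower.

For the reaction energy in a conductor-like polarizable continuum model of acetonitrile the calculation returns 3.1 kcal/mol for the 4-nitrophenyl member and 6.1 kcal/mol for the chloro member; the 4-nitrophenyl member's reaction energy is the lower of the two, by 3.0 kcal/mol.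

The difference, the chloro member's reaction energy less the 4-nitrophenyl member's, is what a formal exchange would cost or give: the chloro member's reaction forwards together with the 4-nitrophenyl member's backwards.

Between the gas phase and the conductor-like model of acetonitrile the shifts in reaction energy are -1.9 kcal/mol for the 4-nitrophenyl member, -2.1 kcal/mol for the chloro member: the difference goes from +3.2 kcal/mol to +3.0 kcal/mol, a change of 0.2 kcal/mol.

From 215 reactions of this class 247 pairs were formed and counted: the median sizes are 1.1 kcal/mol for the shift of a reaction energy and 0.2 kcal/mol for the change of a difference; in eight pairs out of ten the change stays at 0.4 kcal/mol or less; 97 pairs can be ranked in the gas phase, and in the conductor-like model of acetonitrile the ranking is unchanged in 90, reversed in none and lost, as too close, in 7; this pair was itself counted for the class.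

On a further pair from this class, the difference in the gas phase is kept as the estimate in the conductor-like model of acetonitrile, with 0.4 kcal/mol either way covering eight cases out of ten; the lower member stays the lower in 90 of 97 pairs that can be ranked; a difference changes by 0.2 kcal/mol in the median, a reaction energy on its own shifts by 1.1 kcal/mol: at least twice as much; the accuracy of the continuum model is not what these counts test.

This pair: a change of 0.2 kcal/mol in the difference, within the 0.4 kcal/mol that covers eight pairs in ten; the ranking is the same both times: the 4-nitrophenyl member lies lower in the gas phase and in the conductor-like model of acetonitrile.

How often such an estimate holds was counted on some computed cases of the class; for further cases it may hold less often.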